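Read the groups at the reacting atoms straight off the drawing: `C[SiH:1](C)[CH2:9]/[CH:2]=[CH:8]/c1cccc(Cl)c1>>C[SiH:1](C)[C@@H:8](c1cccc(Cl)c1)[CH:2]=[CH2:9]`. The step drawn here, read from left to right, is a 1,3-silyl shift of an allylsilane. On the left, silicon atom Si1 carries two methyl groups and one hydrogen, and its fourth bond goes to C9, a methylene carbon. C9 is bonded to C2, which bears one hydrogen. C2 is double-bonded to C8, and C8 bears one hydrogen and an aryl ring, a phenyl ring with a chlorine meta to the point of attachment. The double bond is drawn trans, with C9 on one side and the aryl ring on the other. Si1 stands at one end of the reacting chain and C8 at the other, with C9 and C2 between them. The methyl groups, the hydrogen on silicon and the chlorinated ring stay where they are drawn: each keeps its bond to the same atom on both sides of the arrow. Every hydrogen on carbon also stays on its own carbon. The bonds that change lie among these four atoms. Si1-C8 forms and Si1-C9 breaks. C9-C2 rises to a double bond and C2-C8 drops to a single bond. In the product, C8 now bears silicon as well as its hydrogen, the aryl ring and C2, and it is drawn as a stereocentre with one defined configuration. C9 is now the methylene end of a vinyl group, double-bonded to C2. Geometries from B3LYP-D3(BJ)/def2-SVP; on them electronic energies in the gas phase, barriers from the reactant at its lowest located minimum. 47.6 kcal/mol at B3LYP-D3(BJ)/def2-SVP, 47.3 kcal/mol at ωB97M-V/def2-TZVP: this step's barrier moves by -0.3 kcal/mol between the two. That move has a median of -1.7 kcal/mol in its class (34 steps computed alike) and runs from -2.7 kcal/mol to -0.1 kcal/mol in eight of ten: this step lies inside that span. In eight of ten or more of these steps the class's median, added to the barrier at B3LYP-D3(BJ)/def2-SVP, gave the barrier at ωB97M-V/def2-TZVP to within 1.6 kcal/mol: on a next step of the class computed alike allow for that much. For this step too the sum came within the allowance: 45.9 kcal/mol, 1.4 kcal/mol from its barrier at ωB97M-V/def2-TZVP.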